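Question: for the step `C[C:5]1=[CH:8][CH:1]=[C:2](c2ccccc2)[CH2:7][S:4](=O)(=O)[CH2:3]1>>C[C:5](/[CH:8]=[CH:1]\[C:2](c1ccccc1)=[CH2:7])=[CH2:3].O=[S:4]=O`, which bonds change, how far does its barrier differ between two kinds of calculation, how does this step stand among its class, and what allowance belongs to a next step of that class? The two bonds that have to break are C7-S4 and C3-S4, and the drawing asks for no new bond between atoms that were apart. The step drawn here, read from left to right, is a cheletropic loss of sulfur dioxide from a 2,7-dihydrothiepine 1,1-dioxide to a hexa-1,3,5-triene whose middle double bond is cis along the chain. The reactant is a seven-membered ring of six carbons and one sulfur. S4 carries two oxygens by double bonds and is joined to the methylene carbons C3 and C7. From C3 the ring runs to C5, which bears a methyl group and is double-bonded to C8. C8 is singly bonded to C1, which is double-bonded to C2, and C2 bears a phenyl group and is joined to C7. Loss of both carbon-sulfur bonds frees S4 with its two oxygens as sulfur dioxide. In the open chain, C7-C2 rises to a double bond, C5-C3 rises to a double bond and C1-C8 rises to a double bond, while C2-C1 drops to a single bond and C8-C5 drops to a single bond. C3 and C7 are now methylene ends, each bearing two hydrogens. Barriers from the reactant at its lowest located minimum, in electronic energy, in the gas phase, on geometries optimised at B3LYP-D3(BJ)/def2-SVP. Between B3LYP/def2-SVP and B3LYP-D3(BJ)/def2-SVP this step's barrier moves by +1.8 kcal/mol: from 21.4 kcal/mol to 23.2 kcal/mol. For that change the class's median is +1.6 kcal/mol over 109 steps computed alike; eight of ten lie between +0.8 kcal/mol and +1.8 kcal/mol; this step lies at the upper edge of that span. The barrier at B3LYP-D3(BJ)/def2-SVP of a next step computed alike is estimated by its barrier at B3LYP/def2-SVP with the class's median added, give or take 0.8 kcal/mol: eight of ten or more of the counted steps lay inside. Taken as it is, this step's barrier at B3LYP/def2-SVP misses the one at B3LYP-D3(BJ)/def2-SVP by 1.8 kcal/mol; adding the median gives 23.0 kcal/mol and leaves 0.2 kcal/mol: within the allowance. This step belongs to the 109 steps counted. With the geometries unchanged, a better level, ωB97M-V/def2-TZVP, gives this step a barrier of 39.6 kcal/mol.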